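The reactant `C[C:7](C)=[N:9]C[C:4](=[O:6])O` carries two double bonds joined by a single methylene group. On one side stands the imine: C7 bears two methyl groups and is doubly bonded to N9. On the other side stands the carboxylic acid group: C4 bears a hydroxyl group and is doubly bonded to O6. The methylene carbon is bonded to both N9 and C4. With labels the step reads `C[C:7](C)=[N:9]C[C:4](O)=[O:6]>>C[C:7]1(C)[O:6][C:4]2(O)C[N:9]21`. Two bonds are made: C4-N9 forms, and C7-O6 forms. In the drawn structures C4-O6 drops to a single bond, and C7-N9 drops to a single bond. The four reacting atoms make up a ring of four atoms at the transition state. In the product `C[C:7]1(C)[O:6][C:4]2(O)C[N:9]12` this ring shares the edge C4-N9 with a three-membered ring that contains the methylene carbon.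

From the structures alone, a forecaster expected a product high in energy, since two small rings would be built and two double bonds given up. The forecaster reasoned that the transition state of such a step should therefore look like the product, with both new bonds already short. It reasoned that the imine nitrogen would be the best nucleophile at hand and the carboxyl carbon the best electrophile, so that the closure of nitrogen onto carbon should open the path. The forecaster pictured positive charge building on the imine carbon and negative charge on the carbonyl oxygen, and it thought that the oxygen would swing over only afterwards. The path was thus expected to have two parts across a single transition state. The forecaster also held that a four-centre closure of two double bonds would be electronically disfavoured, and it expected the barrier to reflect that.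

Two conventions are needed for following the path. For the energies, barriers are counted from the minimum at the reactant end of the path; unless something else is named they are given in electronic energy, in the gas phase, at B3LYP-D3(BJ)/def2-SVP. For the bonds, by bond order is meant the Wiberg bond order in the IAO basis, by charge the IAO charge.

What to look at on the reactant side of the stretch is the pair of distances across the four-membered ring. The calculation gives the molecule as follows: 24% into the stretch of the path in which the bonds change, the electronic energy at B3LYP-D3(BJ)/def2-SVP in the gas phase stands at 47.6 kcal/mol above the minimum at the reactant end of the path; C4-N9 is 2.14 Å long (bond order 0.05), C7-O6 is 1.94 Å long (0.21).

Where does the summit lie? The calculation finds that the transition state comes at 55% of the stretch of the path in which the bonds change. At the top, at the transition state, C4-N9 is less advanced than C7-O6. The climb comes out as a barrier of 63.5 kcal/mol in electronic energy above the minimum at the reactant end of the path at B3LYP-D3(BJ)/def2-SVP in the gas phase. On the same geometries the calculation gives a barrier of 60.3 kcal/mol in electronic energy above the minimum at the reactant end of the path at ωB97M-V/def2-TZVP//B3LYP-D3(BJ)/def2-SVP in the gas phase. On the height, the blind forecast of 50.0 kcal/mol for the barrier in electronic energy above the minimum at the reactant end of the path at B3LYP-D3(BJ)/def2-SVP in the gas phase came out 13.5 kcal/mol too low. On the position of the summit, the blind forecast that the transition state would be late does not hold: judged by how far the bond changes have come, the transition state is central.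

Beyond the summit the same two distances are again the thing to inspect, along with the energy. There, 73% into the stretch of the path in which the bonds change, the electronic energy at B3LYP-D3(BJ)/def2-SVP in the gas phase stands at 61.4 kcal/mol above the minimum at the reactant end of the path; C4-N9 is 1.84 Å long (bond order 0.58), C7-O6 is 1.50 Å long (0.81).

Do the two new bonds change one after the other? The calculation locates a midpoint for each: C7-O6 is half changed at 40% of the stretch of the path in which the bonds change, and C4-N9 is half changed at 60% of that stretch. On the sequence, the blind forecast that C4-N9 would change before C7-O6 along the path has the numbers leaning against it: they put C7-O6 ahead, though not by enough on every measure for a firm call. On the shape of the path, the forecast that the path would run in two stages does not hold: the path runs in one stage.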